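`CC(=O)OC[C:1]1=[CH:3][C@H:6](C)[S:8](=O)(=O)[CH2:2]1>>CC(=O)OC[C:1](/[CH:3]=[CH:6]/C)=[CH2:2].O=[S:8]=O`

`C[C@@H:6]1[CH:3]=[C:1](c2cccc(F)c2)[CH2:2][S:8]1(=O)=O>>C/[CH:6]=[CH:3]/[C:1](c1cccc(F)c1)=[CH2:2].O=[S:8]=O`

As drawn, from left to right, either reaction is a cheletropic loss of sulfur dioxide from a 3-sulfolene to a diene.

One change separates the two structures: the group on C1, which is an acetoxymethyl group in the acetoxymethyl member and a 3-fluorophenyl group in the 3-fluorophenyl member. Note for later: the acetoxymethyl group is tied to C1 through its methylene carbon, and the 3-fluorophenyl group through a ring carbon, with fluorine at the meta position of that ring.

Each reactant is a five-membered ring running C1, C3, C6, S8, C2 and back to C1. S8 is the sulfone sulfur with its two oxygens, C2 is a methylene, C6 carries a methyl group, and C1 and C3 share the ring double bond.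

Both reactions do the same thing to this ring. Two bonds break, C6-S8 and C2-S8, and no bond forms between atoms that were previously unbonded. C6-C3 rises to a double bond, C1-C2 rises to a double bond, and C3-C1 drops to a single bond.

Where the group sits: C1 lies on neither breaking bond, but it is directly bonded to C2, an atom of C2-S8. C6, the other carbon that parts from sulfur, is two bonds away from C1 through C3.

The products are sulfur dioxide, made up of S8 and its two oxygens, and an open-chain diene. In that diene, C2 is a terminal methylene, C1 bears the varied group, and the C3-C6 double bond is drawn trans, with the methyl group on C6.

At 1.0 kcal/mol or less a gap counts as too close to call; for either member a barrier is the height above the reactant at its lowest located minimum; every barrier below is an electronic energy at B3LYP-D3(BJ)/def2-SVP; no structure is optimised anew in the solvent model: the geometries are the gas-phase ones.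

In the gas phase the calculation gives 16.2 kcal/mol for the acetoxymethyl member and 19.4 kcal/mol for the 3-fluorophenyl member, a gap of 3.2 kcal/mol with the acetoxymethyl member as the lower.

For the acetoxymethyl member the barrier in a conductor-like polarizable continuum model of toluene is 17.6 kcal/mol, for the 3-fluorophenyl member it is 19.8 kcal/mol: the two lie 2.2 kcal/mol apart, and the acetoxymethyl member has the lower barrier.

The change from the gas phase to the conductor-like model of toluene moves the acetoxymethyl member's barrier by +1.4 kcal/mol and the 3-fluorophenyl member's by +0.4 kcal/mol; with its sign, as the 3-fluorophenyl member's barrier less the acetoxymethyl member's, the gap reads +3.2 kcal/mol and then +2.2 kcal/mol: a move of 1.0 kcal/mol.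

Across 397 counted pairs of 293 reactions in this class, barriers move by 0.6 kcal/mol in the median, gaps by 0.4 kcal/mol, each taken without its sign; in eight of ten pairs the gap moves by 0.8 kcal/mol at most; the order that is called in the gas phase, in 225 pairs, stands in the conductor-like model of toluene in 197, is turned round in none and is too close to call in 28; the count holds this pair too.

Should a further pair of this class come up, the gap in the conductor-like model of toluene is usually found within 0.8 kcal/mol of the gap in the gas phase; a single barrier moves further, though by less than twice as much: 0.6 kcal/mol in the median against 0.4 kcal/mol; none of these numbers says how accurate the continuum model is.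

With 1.0 kcal/mol, the move of this pair's gap lies beyond the 0.8 kcal/mol that eight of ten keep; and the order stands: the lower barrier is the acetoxymethyl member's in the gas phase and in the conductor-like model of toluene.

How often such an estimate holds was counted on some computed cases of the class; for further cases it may hold less often.

Outside that comparison, on the same geometries, the more reliable ωB97M-V/def2-TZVP gives gas-phase barriers of 30.7 kcal/mol for the acetoxymethyl member and 32.3 kcal/mol for the 3-fluorophenyl member. In toluene, by the same solvent shifts as above, they become 32.1 kcal/mol for the acetoxymethyl member and 32.7 kcal/mol for the 3-fluorophenyl member, so there the two barriers are too close to rank.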